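Three bonds have to change in `c1ccc(C[C:9]#[CH:3])nc1.C[S:8][OH:5]>>C[S@@:8]([C:9](Cc1ccccn1)=[CH2:3])=[O:5]`: C3-H5 forms, C9-S8 forms and O5-H5 breaks. C3-C9 is drawn triple on the left and double on the right, and O5-S8 single on the left and double on the right. Reading the structures, S8 carries a methyl group, C9 carries the methylene group that links to the pyridine ring, and C3 is the terminal carbon of the chain.

As drawn, from left to right, this step is a syn addition of a sulfenic acid to an alkyne over five centres, giving the vinyl sulfoxide.

What has to be known before anyone quotes a barrier for this step? Which kind of energy is meant, counted from which starting point, and computed with which method? Does one saddle point keep one figure when these choices change, or does it carry several? A figure needs its terms. Unless something else is named, barriers are counted from the separated molecules and given in electronic energy, in the gas phase, at ωB97M-V/def2-TZVP//B3LYP-D3(BJ)/def2-SVP.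

On that footing, the saddle point stands at an 11.8 kcal/mol barrier above the separated molecules, in electronic energy at ωB97M-V/def2-TZVP//B3LYP-D3(BJ)/def2-SVP in the gas phase. Is that the barrier, or one barrier among several? The bare electronic energy is only the starting place, and the kinds of energy have to be taken one at a time.

Zero-point energy is the first question: what does it do to the figure? With it included, the calculation arrives at a 10.6 kcal/mol barrier above the separated molecules, in electronic energy with zero-point energy at ωB97M-V/def2-TZVP//B3LYP-D3(BJ)/def2-SVP in the gas phase.

The enthalpy of activation is the difference in enthalpy between the saddle point and the separated molecules, the heat term of the climb at constant pressure. For this step the climb comes out as a 9.8 kcal/mol barrier above the separated molecules, in enthalpy at ωB97M-V/def2-TZVP//B3LYP-D3(BJ)/def2-SVP in the gas phase.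

And the free energy, the kind that a rate depends on? The computed figure is a 23.3 kcal/mol barrier above the separated molecules, in free energy (harmonic, 1 atm) at ωB97M-V/def2-TZVP//B3LYP-D3(BJ)/def2-SVP in the gas phase.

A sceptic then asks how much hangs on the handling of the low modes. Their other treatment brings a 24.0 kcal/mol barrier above the separated molecules, in free energy (low modes after Grimme, 1 atm) at ωB97M-V/def2-TZVP//B3LYP-D3(BJ)/def2-SVP in the gas phase.

What about the standard state? With harmonic modes, the other choice brings a 21.4 kcal/mol barrier above the separated molecules, in free energy (harmonic, 1 M) at ωB97M-V/def2-TZVP//B3LYP-D3(BJ)/def2-SVP in the gas phase. With the low modes after Grimme, it brings a 22.1 kcal/mol barrier above the separated molecules, in free energy (low modes after Grimme, 1 M) at ωB97M-V/def2-TZVP//B3LYP-D3(BJ)/def2-SVP in the gas phase.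

All of this has rested on one method for the energies. What happens when the structures stay put and the method alone is exchanged? With the saddle point and the minima on both sides kept as optimised at B3LYP-D3(BJ)/def2-SVP, the barrier in electronic energy above the separated molecules in the gas phase comes to 5.4 kcal/mol at B3LYP-D3(BJ)/def2-SVP, 7.5 kcal/mol at B3LYP-D3(BJ)/def2-TZVP, 11.0 kcal/mol at M06-2X/6-31G(d), 14.1 kcal/mol at ωB97X-D/6-311+G(d,p) and 11.8 kcal/mol at ωB97M-V/def2-TZVP.

Each alternative can also be held against the level that produced the geometries. To begin with, set against B3LYP-D3(BJ)/def2-SVP, B3LYP-D3(BJ)/def2-TZVP//B3LYP-D3(BJ)/def2-SVP raises the barrier, counted from the separated molecules, by 2.1 kcal/mol; both barriers are in electronic energy in the gas phase. Then, set against B3LYP-D3(BJ)/def2-SVP, M06-2X/6-31G(d)//B3LYP-D3(BJ)/def2-SVP raises the barrier, counted from the separated molecules, by 5.6 kcal/mol; both barriers are in electronic energy in the gas phase. Finally, set against B3LYP-D3(BJ)/def2-SVP, ωB97X-D/6-311+G(d,p)//B3LYP-D3(BJ)/def2-SVP raises the barrier, counted from the separated molecules, by 8.7 kcal/mol; both barriers are in electronic energy in the gas phase.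

One question remains: where does the step lead, once the path reaches `C=C(Cc1ccccn1)[S@](C)=O`?

The path shows a reaction energy that comes to -17.3 kcal/mol between the minima at the two ends of the path, in electronic energy at B3LYP-D3(BJ)/def2-SVP in the gas phase.

The calculation gives a reaction energy that comes to -23.8 kcal/mol between the minima at the two ends of the path, in electronic energy at ωB97M-V/def2-TZVP//B3LYP-D3(BJ)/def2-SVP in the gas phase.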